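Two bonds have to be made in `COC(=O)[c:3]1c(=O)o[cH:9][cH:8][cH:5]1.CCS[CH:6]=[CH2:7]>>CCS[C@@H:6]1[C@@H:9]2OC(=O)[C@@:3](C(=O)OC)([CH:5]=[CH:8]2)[CH2:7]1`: C3-C7 and C9-C6. The step drawn here, read from left to right, is a Diels-Alder reaction of a 2-pyrone with an alkene. The left side holds two molecules. The pyrone, `COC(=O)[c:3]1[cH:5][cH:8][cH:9]oc1=O`, is a six-membered ring of five carbons and one oxygen. Its ring carbonyl carbon is bonded to that oxygen and to C3. C3 also carries a methyl ester group and is drawn double-bonded to C5; C5 is bonded to C8, and C8 is drawn double-bonded to C9, the carbon that carries the ring oxygen. The partner, `[CH2:7]=[CH:6]SCC`, is ethyl vinyl sulfide: C6 carries the ethylthio group and one hydrogen, and C7 is a methylene end, double-bonded to C6. The right side holds one molecule, `CCS[C@H:6]1[CH2:7][C@:3]2(C(=O)OC)[CH:5]=[CH:8][C@H:9]1OC2=O`, a bicyclic lactone. C3-C7 is a new bond between the ester-bearing carbon and the methylene end, and C9-C6 is a new bond between the oxygen-bearing carbon and the sulfur-bearing carbon. C3-C5, C8-C9 and C7-C6 each drop to a single bond, and C5-C8 rises to a double bond. C3 and C9 are linked by three bridges of two atoms each: C5 and C8, C7 and C6, and the carbonyl carbon with the ring oxygen. C3 ends up bonded to four carbons: the ester carbon, the ring carbonyl carbon, C5 and C7. C9 has one hydrogen beside the oxygen, C8 and C6. C3, C6 and C9 are stereocentres, each drawn with a set configuration. A reaction energy is the difference between the separate, relaxed molecules of the two sides; the geometries come from B3LYP-D3(BJ)/def2-SVP and stay the same at both levels; the energies are electronic, in the gas phase. This step's reaction energy is -12.7 kcal/mol at B3LYP/def2-SVP and -24.5 kcal/mol at B3LYP-D3(BJ)/def2-SVP: a shift of -11.8 kcal/mol. Over 317 counted steps of this class, shifts run from -12.2 kcal/mol to -8.8 kcal/mol in eight cases of ten, with a median of -10.4 kcal/mol; among those counted, this step lies inside that span. As to a further step of the class, its reaction energy at B3LYP/def2-SVP less 10.4 kcal/mol stands for the one at B3LYP-D3(BJ)/def2-SVP, usually to within 1.8 kcal/mol, as far as that span reaches from the median; the margin tells how well the one level can stand in for the other in this class, not how accurate either is. For this step the rule yields -12.7 kcal/mol less 10.4 kcal/mol, that is -23.1 kcal/mol; the calculation at B3LYP-D3(BJ)/def2-SVP has -24.5 kcal/mol, a gap of 1.4 kcal/mol, inside the margin.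

How often such an estimate holds was counted on some computed cases of the class; for further cases it may hold less often.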